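`O=[C:6]=[CH:8]F.COc1ccccc1[CH:2]=[O:7]`

Fluorine and one hydrogen sit on C8 of the ketene `O=[C:6]=[CH:8]F`, the terminal carbon of its cumulated chain. Its neighbour C6 carries the carbonyl oxygen and no other substituent. In the partner `COc1ccccc1[CH:2]=[O:7]`, the aldehyde carbon C2 bears one hydrogen and a benzene ring, and a methoxy group stands on the ring carbon ortho to that attachment, one atom removed from C2's own ring carbon. O7 is the aldehyde oxygen, doubly bonded to C2 and bound to no other atom. The whole step reads `O=[C:6]=[CH:8]F.COc1ccccc1[CH:2]=[O:7]>>COc1ccccc1[C@H:2]1[C@H:8](F)[C:6](=O)[O:7]1`. The step drawn here, read from left to right, is a [2+2] cycloaddition of a ketene with a carbonyl compound to a beta-lactone.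

Four labelled atoms take part, two from each molecule. Two bonds form, each joining one molecule to the other: C8-C2 links the fluorine-bearing carbon of the ketene to the aldehyde carbon, and C6-O7 links the central ketene carbon to the aldehyde oxygen. Within the ketene, C8-C6 drops to a single bond. Within the aldehyde, C2-O7 drops to a single bond. The methoxy group and the benzene ring stand outside the bonds that change, and so does the double bond from C6 to its carbonyl oxygen. What is new in the product `COc1ccccc1[C@@H:2]1[O:7][C:6](=O)[C@H:8]1F` is a four-membered ring made of C2, C8, C6 and O7, with the carbonyl oxygen outside the ring on C6. C2 now bears the aryl group and one hydrogen as a ring carbon, C8 bears fluorine and one hydrogen, and each of these two carbons is drawn as a stereocentre with a defined configuration.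

The geometries come from B3LYP-D3(BJ)/def2-SVP; the barriers, electronic energies in the gas phase, count from the separated molecules. From B3LYP-D3(BJ)/def2-SVP to ωB97M-V/def2-TZVP this step's barrier goes from 2.9 kcal/mol to 8.1 kcal/mol: by +5.2 kcal/mol. Eight of ten of the 357 steps of its class computed alike show a move between +3.5 kcal/mol and +6.6 kcal/mol, with a median of +4.8 kcal/mol: this step lies inside that span. Add the class's median to a barrier at B3LYP-D3(BJ)/def2-SVP: in eight of ten or more of these steps the sum lay within 1.8 kcal/mol of the barrier at ωB97M-V/def2-TZVP; on a next step of the class allow for as much. Tried on this step: 7.7 kcal/mol expected, 8.1 kcal/mol found at ωB97M-V/def2-TZVP: off by 0.4 kcal/mol, inside the allowance.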